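`C[C:9](=O)[CH:4](N)[C:6](N)=[O:3]`

C9-O3 has to be made and C9-C4 has to be broken in the reaction `C[C:9](=O)[CH:4](N)[C:6](N)=[O:3]>>C[C:9](=O)[O:3]/[C:6](N)=[CH:4]\N`. The steps of its class are taken from two public data sets and computed anew: those in which the same pattern of bonds between the same elements forms, breaks and changes in order. The reactant `C[C:9](=O)[CH:4](N)[C:6](N)=[O:3]` is an open chain of four carbons: the methyl carbon, C9, C4 and C6. It holds no ring. C9 is a ketone carbon, bearing the methyl group and a doubly bonded oxygen, and its remaining bond runs to C4. C4 bears one hydrogen and an amino group and stands between the two carbonyl carbons. C6 is the carbon of a primary amide, bearing the second amino group and O3, which is doubly bonded to it. The oxygen that ends up in the new bond to C9 is therefore the amide oxygen, and the ketone oxygen stays where it is. The acetyl group, made up of the methyl group, C9 and its doubly bonded oxygen, is the unit that changes partner: it is attached to C4 on the left of the arrow and to O3 on the right. As drawn, C6-C4 rises to a double bond and C6-O3 drops to a single bond. Both amino groups and the hydrogen on C4 remain on the atoms that bear them in the reactant. At the saddle point the reacting atoms C9, C4, C6 and O3 form a ring of four atoms. The product `C[C:9](=O)[O:3]/[C:6](N)=[CH:4]\N` is an ester of the acetyl group: O3 now links C9 to C6, and a carbon-carbon double bond joins C6, bearing O3 and an amino group, to C4, bearing an amino group and its hydrogen. Both barriers are electronic energies in the gas phase, counted from the minimum at the reactant end of the path, on geometries from B3LYP-D3(BJ)/def2-SVP. At B3LYP/def2-SVP this step's barrier is 62.2 kcal/mol, at B3LYP-D3(BJ)/def2-SVP 61.6 kcal/mol: a move by -0.6 kcal/mol. In its class, 241 steps computed alike, the same change comes to +0.3 kcal/mol in the median and to between -0.4 kcal/mol and +0.7 kcal/mol in eight of ten: this step lies under the lower end of that span. The class's median move, +0.3 kcal/mol, is small: what counts on a next step of this class computed alike is the allowance: the barrier at B3LYP/def2-SVP with the median added came within 0.7 kcal/mol of the barrier at B3LYP-D3(BJ)/def2-SVP in eight of ten or more of these steps. This step's own sum, 62.5 kcal/mol, misses its barrier at B3LYP-D3(BJ)/def2-SVP by 0.9 kcal/mol: more than the allowance; with nothing added the two barriers lie 0.6 kcal/mol apart; this step is one of the 241 steps counted.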